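`COC[C:7](=[C:1]=[O:6])[C:4](C)=[O:9].C[C:3]#[CH:2]>>COC[c:7]1[c:1](=[O:6])[cH:2][c:3](C)[o:9][c:4]1C`

`C[C:4](=[O:9])[C:7](C(F)(F)F)=[C:1]=[O:6].C[C:3]#[CH:2]>>C[c:4]1[o:9][c:3](C)[cH:2][c:1](=[O:6])[c:7]1C(F)(F)F`

The two reactions drawn here belong to one class: read from left to right, each is a [4+2] cycloaddition of an alpha-oxoketene with an alkyne to a 4H-pyran-4-one.

In the methoxymethyl member and the trifluoromethyl member alike, the alkyne is propyne, with a terminal carbon C2 bearing hydrogen and an internal carbon C3 bearing a methyl group. The alpha-oxoketene in each has a ketene unit, with C7 doubly bonded to C1 and C1 doubly bonded to O6. C7 also carries an acetyl group, whose carbonyl is C4 doubly bonded to O9. Two bonds form in both reactions: O9-C3 joins the acetyl oxygen to the internal alkyne carbon, and C1-C2 joins the ketene carbon to the terminal alkyne carbon. No bond breaks outright. Within the new ring, O9-C4 drops to a single bond, C7-C1 drops to a single bond, C3-C2 drops to a double bond and C4-C7 rises to a double bond. The one group that is changed stands on C7: a methoxymethyl group, attached through its methylene carbon, in the methoxymethyl member, and a trifluoromethyl group in the trifluoromethyl member. C7 is in neither new bond; it is directly bonded to C1, an end of C1-C2, and to C4, which is bonded to O9. The products are six-membered rings of five carbons and one oxygen, each with a carbonyl group on the ring, two ring methyl groups, and the methoxymethyl or trifluoromethyl group.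

Both media are asked on one set of geometries, optimised in the gas phase; which barrier is the lower is said only for gaps over 1.0 kcal/mol; the kind of energy and the level stay the same throughout: electronic energy, at B3LYP-D3(BJ)/def2-SVP; the two barriers have one kind of zero: the separated molecules.

In the gas phase, the methoxymethyl member has a barrier of 13.4 kcal/mol and the trifluoromethyl member one of 12.0 kcal/mol; the trifluoromethyl member's is the lower by 1.4 kcal/mol.

For the methoxymethyl member the barrier in a conductor-like polarizable continuum model of toluene is 14.7 kcal/mol, for the trifluoromethyl member it is 12.7 kcal/mol: the trifluoromethyl member has the lower one, by 2.0 kcal/mol.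

The change from the gas phase to the conductor-like model of toluene moves the methoxymethyl member's barrier by +1.3 kcal/mol and the trifluoromethyl member's by +0.7 kcal/mol: the gap (the trifluoromethyl member's barrier less the methoxymethyl member's) goes from -1.4 kcal/mol to -2.0 kcal/mol and so moves by 0.6 kcal/mol.

Across 299 counted pairs of 216 reactions in this class, 1.4 kcal/mol is the median size of a barrier's move and 0.2 kcal/mol that of a gap's; eight of ten gaps move by 0.4 kcal/mol or less; among the 196 pairs with a called gap in the gas phase the order is the same in the conductor-like model of toluene for 181, the other way round for none and too close to call for 15; the count holds this pair too.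

As for a further pair of this class, the gap in the conductor-like model of toluene is usually found within 0.4 kcal/mol of the gap in the gas phase; a single barrier is another matter: its median move, 1.4 kcal/mol, is at least twice the gap's, 0.2 kcal/mol; the 0.4 kcal/mol comes from the spread of the gaps' moves and holds nothing of the error of the continuum model.

This pair's gap moves by 0.6 kcal/mol, beyond the 0.4 kcal/mol that eight of ten keep; the trifluoromethyl member has the lower barrier in the gas phase and in the conductor-like model of toluene alike: the order holds.

How often such an estimate holds was counted on some computed cases of the class; for further cases it may hold less often.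

Outside that comparison, on the same geometries, the more reliable ωB97M-V/def2-TZVP gives gas-phase barriers of 20.3 kcal/mol for the methoxymethyl member and 19.1 kcal/mol for the trifluoromethyl member.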